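Let us put the two partners on the board: the dipole `C/[N+:4]([CH2-:3])=[CH:8]/[C:2](C)=O` and the alkene `C[C:9](C(F)(F)F)=[CH2:6]`. In the dipole, C3 is a methylene end with a formal negative charge, N4 carries the formal positive charge and a methyl group, and C8 is double-bonded to N4 and carries an acetyl group. On the alkene, C9 bears a methyl group and a trifluoromethyl group, and C6 is a bare methylene end. Written out, the step is `C/[N+:4]([CH2-:3])=[CH:8]/[C:2](C)=O.C[C:9](C(F)(F)F)=[CH2:6]>>C[N:4]1[CH2:3][CH2:6][C@@:9](C)(C(F)(F)F)[C@@H:8]1[C:2](C)=O`. The new bonds are C8-C9 and C3-C6. The product holds a ring of five atoms.

Our second member is `CC/[CH:8]=[N+:4](/C)[CH2-:3]`, the same dipole with an ethyl group on C8 in place of the acetyl group. The alkene stays as drawn. The varied group stands directly on C8, an atom that gains a bond.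

What would we look for at the board? The forecaster reasoned that the carbonyl on C8 would conjugate with the dipole and pull charge into its oxygen. It reasoned that this would stabilise the separated acetyl dipole and make it a weaker donor toward the trifluoromethyl-bearing alkene. It thought an ethyl group would act as a mild donor and leave the charge in the carbon framework. The forecaster expected the ethyl member to have the lower barrier, and it guessed a size for the gap.

The setting, unless another is named: electronic energy, ωB97M-V/def2-TZVP//B3LYP-D3(BJ)/def2-SVP, the gas phase, with a barrier measured from the separated molecules. On the order of the two members, the blind forecast that the ethyl member would have the lower barrier holds: the barrier in electronic energy above the separated molecules at ωB97M-V/def2-TZVP//B3LYP-D3(BJ)/def2-SVP in the gas phase for the acetyl member, 1.9 kcal/mol, is higher than that for the ethyl member, -1.5 kcal/mol. The blind forecast of 3.0 kcal/mol for the gap by which the ethyl member would lie below the other, both barriers taken in electronic energy above the separated molecules at ωB97M-V/def2-TZVP//B3LYP-D3(BJ)/def2-SVP in the gas phase, came out 0.4 kcal/mol too small, which counts as a hit. Set side by side in the calculation, the barrier in electronic energy above the separated molecules at ωB97M-V/def2-TZVP//B3LYP-D3(BJ)/def2-SVP in the gas phase of the ethyl member lies 3.4 kcal/mol below that of the acetyl member.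

Now we look inside each saddle point. The bond orders are of Wiberg's kind, in the IAO basis and the charges are IAO charges, at B3LYP-D3(BJ)/def2-SVP. The acetyl member's transition state is exo and s-cis, and the ethyl member's is exo. Endo and exo go by the alkene's methyl group here, and not by its trifluoromethyl group. The transition state is early in both members.

We begin at the changed atom and ask how far C8-C9 has come. The two members are about the same in the share of its change in bond order that C8-C9 has made and the charge on C6, all at the transition state. Across the ring stands the other new bond, C3-C6. The share of its change in bond order that C3-C6 has made at the transition state of the ethyl member, 24%, is smaller than that at the transition state of the acetyl member, 36%. C3-C6 is further along than C8-C9 at the transition state of the acetyl member.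

Where does each step end? The reaction energy in electronic energy between the separate, relaxed molecules of the two sides at ωB97M-V/def2-TZVP//B3LYP-D3(BJ)/def2-SVP in the gas phase for the ethyl member, -71.2 kcal/mol, is lower than that for the acetyl member, -56.8 kcal/mol.

Back to the saddle points, and to the charges on the carbons that are bonding. At C8, the charge on C8 at the transition state of the acetyl member, -0.19 e, is more negative than that at the transition state of the ethyl member, -0.13 e. At its partner C9, the charge on C9 at the transition state of the acetyl member, -0.06 e, is more positive than that at the transition state of the ethyl member, -0.10 e. At the methylene end of the dipole, the charge on C3 at the transition state of the ethyl member, -0.31 e, is more negative than that at the transition state of the acetyl member, -0.19 e.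

Does the charge on C3 at the transition state go along with the barrier here?

In this pair the lower barrier in electronic energy above the separated molecules at ωB97M-V/def2-TZVP//B3LYP-D3(BJ)/def2-SVP in the gas phase goes with the more negative charge on C3 at the transition state.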